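Let's start with what has to be made and broken in this reaction: `COC(=O)C[N+:3](=[CH2:2])[O-:6].Clc1cccc([C:5]#[CH:9])c1>>COC(=O)C[N:3]1[CH2:2][CH:9]=[C:5](c2cccc(Cl)c2)[O:6]1`. Read it with me from left to right. Two bonds have to be made, C2-C9 and O6-C5. No bond breaks outright in the drawing. C2-N3 drops to a single bond, and C9-C5 is drawn as a triple bond on the left and as a double bond on the right. N3-O6 is drawn as a single bond on both sides.

Now the partners. On the left you have the nitrone `[CH2:2]=[N+:3]([O-:6])CC(=O)OC`. N3 carries a formal plus charge, O6 carries a formal minus charge, C2 is a methylene end doubly bonded to N3, and the ester group hangs on N3 through a further methylene group. Its partner is the alkyne `[CH:9]#[C:5]c1cccc(Cl)c1`, where C9 carries the hydrogen and C5 carries the chlorophenyl ring. On the right stands `COC(=O)C[N:3]1[CH2:2][CH:9]=[C:5](c2cccc(Cl)c2)[O:6]1`, with a ring of five atoms. Follow that ring round with me: N3 is bonded to C2, C2 to C9, C9 to C5, C5 to O6, and O6 back to N3. The ester arm stays on N3, and the chlorophenyl ring stays on C5.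

As drawn, from left to right, this step is a 1,3-dipolar cycloaddition of a nitrone to an alkyne.

You need two conventions now. Here energies are given in electronic energy at B3LYP-D3(BJ)/def2-SVP in the gas phase and a barrier is counted from the complex of the two partners, unless something else is named. And the bond orders are of Wiberg's kind, in the IAO basis and the charges are IAO charges.

Now walk the path with me, from the reactant end toward the product end. The atoms to watch are C2 with C9, and O6 with C5. The point at 1% of the stretch of the path in which the bonds change has an electronic energy at B3LYP-D3(BJ)/def2-SVP in the gas phase of 5.6 kcal/mol above the complex of the two partners, with 2.69 Å for C2-C9 (bond order 0.06), 2.60 Å for O6-C5 (0.05).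

How high is the pass? In the calculation the climb comes out as a barrier of 12.4 kcal/mol at B3LYP-D3(BJ)/def2-SVP in the gas phase, in electronic energy, above the complex of the two partners. Beside it stands a barrier of 15.3 kcal/mol at ωB97M-V/def2-TZVP//B3LYP-D3(BJ)/def2-SVP in the gas phase, in electronic energy, above the complex of the two partners.

Where does the transition state lie? 37% of the stretch of the path in which the bonds change lies before the transition state. How far have the forming bonds changed there? At the transition state the two forming bonds stand, on average, at 29% of their change in bond order; under 40% counts as early and over 60% as late, so it is early; the per cent of the stretch measures something else, the place on the way.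

Do C2-C9 and O6-C5 change together or one after the other? Along the path O6-C5 lags behind C2-C9. In numbers, C2-C9 reaches half of its change at 45% of the stretch of the path in which the bonds change, and O6-C5 reaches half of its change at 61% of that stretch.

Look at C2, C9, O6 and C5 once more. The point at 75% of the stretch of the path in which the bonds change has an electronic energy at B3LYP-D3(BJ)/def2-SVP in the gas phase of 11.7 kcal/mol below the complex of the two partners, with 1.62 Å for C2-C9 (bond order 0.91), 1.87 Å for O6-C5 (0.67).

The path goes on beyond the point at 75% of that stretch: the energy there is still 35.1 kcal/mol above the minimum at the product end of the path. The calculation gives a reaction energy of -46.8 kcal/mol at B3LYP-D3(BJ)/def2-SVP in the gas phase, in electronic energy, between the minima at the two ends of the path.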